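`CCC[C:1]1=[C:7](C(=O)OC)[C:9](=[O:8])[C:10](=[O:3])[N:5]1C`

The reactant is a five-membered ring of N5, C1, C7, C9 and C10. N5 carries a methyl group and is bonded to C10, a carbonyl carbon bearing O3. The neighbouring ring carbon C9 is a ketone carbon bearing O8. C1 carries a propyl group, C7 carries a methyl ester, and a ring double bond joins these two atoms. The reaction as drawn is `CCC[C:1]1=[C:7](C(=O)OC)[C:9](=[O:8])[C:10](=[O:3])[N:5]1C>>CCC/[C:1]([C:7](C(=O)OC)=[C:9]=[O:8])=[N:5]\C.[C-:10]#[O+:3]`. As drawn, from left to right, this step is a loss of carbon monoxide from a pyrrole-2,3-dione to an imidoylketene. Two bonds break, N5-C10 and C10-C9, so C10 leaves with O3 as carbon monoxide. In the open-chain product, N5-C1 rises to a double bond, C9-C7 rises to a double bond and C7-C1 drops to a single bond, while in the carbon monoxide C10-O3 rises to a triple bond.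

How high is the saddle point between these structures? What does that height become as the kind of energy changes, and from which minimum is it counted? Where does the step end up in energy?

In what follows, energies are given in electronic energy at ωB97M-V/def2-TZVP//B3LYP-D3(BJ)/def2-SVP in the gas phase, unless something else is named, and a barrier is counted from the reactant at its lowest located minimum. For the opening figure, the calculation gives a barrier of 45.1 kcal/mol in electronic energy above the reactant at its lowest located minimum at ωB97M-V/def2-TZVP//B3LYP-D3(BJ)/def2-SVP in the gas phase. The first thermal correction leads to a barrier of 41.6 kcal/mol in electronic energy with zero-point energy above the reactant at its lowest located minimum at ωB97M-V/def2-TZVP//B3LYP-D3(BJ)/def2-SVP in the gas phase. Next in the series comes a barrier of 42.4 kcal/mol in enthalpy above the reactant at its lowest located minimum at ωB97M-V/def2-TZVP//B3LYP-D3(BJ)/def2-SVP in the gas phase.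

The free energy of activation is the difference in Gibbs free energy between the transition state and the reactant at a given temperature and standard state. For this step, the computed value is a barrier of 39.9 kcal/mol in free energy (harmonic, 1 atm) above the reactant at its lowest located minimum at ωB97M-V/def2-TZVP//B3LYP-D3(BJ)/def2-SVP in the gas phase. As a correction, going from electronic energy to free energy (harmonic, 1 atm) at B3LYP-D3(BJ)/def2-SVP in the gas phase lowers the barrier, counted from the reactant at its lowest located minimum, by 5.2 kcal/mol. A separate treatment of the soft vibrations leads to a barrier of 40.5 kcal/mol in free energy (low modes after Grimme, 1 atm) above the reactant at its lowest located minimum at ωB97M-V/def2-TZVP//B3LYP-D3(BJ)/def2-SVP in the gas phase.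

The last variable in the series is the standard state. The harmonic treatment then gives a barrier of 39.9 kcal/mol in free energy (harmonic, 1 M) above the reactant at its lowest located minimum at ωB97M-V/def2-TZVP//B3LYP-D3(BJ)/def2-SVP in the gas phase. The other treatment gives a barrier of 40.5 kcal/mol in free energy (low modes after Grimme, 1 M) above the reactant at its lowest located minimum at ωB97M-V/def2-TZVP//B3LYP-D3(BJ)/def2-SVP in the gas phase.

A single molecule reacts here, and every count so far starts from its lowest minimum. Another starting point lies on the path itself. The step also has a barrier of 45.7 kcal/mol in electronic energy above the minimum at the reactant end of the path at ωB97M-V/def2-TZVP//B3LYP-D3(BJ)/def2-SVP in the gas phase.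

The path ends at the open-chain product and carbon monoxide. The step has a 29.1 kcal/mol reaction energy in electronic energy between the minima at the two ends of the path at ωB97M-V/def2-TZVP//B3LYP-D3(BJ)/def2-SVP in the gas phase. The step shows a 37.8 kcal/mol reaction energy in electronic energy between the minima at the two ends of the path at B3LYP-D3(BJ)/def2-SVP in the gas phase.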